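In `O=[C:2](O)[NH:3][CH:9](O)[OH:5]`, two hydroxyl groups and one hydrogen sit on C9, whose fourth bond runs to N3. The oxygen of one of these hydroxyl groups carries the label O5. N3 bears one hydrogen and stands between C9 and C2. C2 is a carbonyl carbon that also carries a hydroxyl group of its own, with N3 as its third neighbour. The reactant is a carbamic acid with a dihydroxymethyl group on its nitrogen, and none of its atoms has a formal charge.

What stands on the other side of the arrow? The products are `[H]/[N:3]=[CH:9]\O` and `O=[C:2](O)[OH:5]`, two neutral molecules.

What is called its class here: steps of two public data sets, computed anew, whose bonds form, break and change in order between the same elements and in the same pattern as this one's.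

Which bonds change between the labelled atoms? One bond forms: C2-O5 is the new bond. Two bonds break: N3-C2 and C9-O5. The remaining change lies in C9-N3, which rises to a double bond.

Does any hydrogen change its atom? As drawn, none does. The hydrogen on O5 stays on O5, the hydrogen on N3 stays on N3, and the hydrogen on C9 stays on C9. The step is an exchange among heavy atoms alone.

What is new in the products? C2 now bears three oxygens, O5 among them, and the molecule it belongs to is carbonic acid. N3 now bears its hydrogen and a double bond to C9. C9 bears its hydrogen and the one hydroxyl group left to it.

What shape do the reacting atoms take on the path? They are C2, N3, C9 and O5, and at the saddle point they form a ring of four atoms.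

Geometries from B3LYP-D3(BJ)/def2-SVP; on them electronic energies in the gas phase, barriers from the minimum at the reactant end of the path.

At M06-2X/def2-TZVP this step's barrier is 65.4 kcal/mol, at ωB97M-V/def2-TZVP 62.4 kcal/mol: a move by -3.0 kcal/mol. Over 143 steps of the class, computed alike, that change has a median of -3.2 kcal/mol; its middle eight tenths run from -3.8 kcal/mol to -2.0 kcal/mol: this step lies inside that span. What to allow for on a next step of this class computed alike: 1.2 kcal/mol around the barrier at M06-2X/def2-TZVP with the class's median added, as in eight of ten or more of these steps. For this step the sum is 62.2 kcal/mol and the barrier at ωB97M-V/def2-TZVP 62.4 kcal/mol: 0.2 kcal/mol apart, within the allowance; taken as it is, the barrier at M06-2X/def2-TZVP misses that at ωB97M-V/def2-TZVP by 3.0 kcal/mol; this step is itself among the 143 steps counted.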